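`Cl[C:5]#[N+:3][O-:8].C/[CH:1]=[CH:6]\CO`

The ring where the bonds change has five atoms: C1, C6, C5, N3 and O8. Three of them come from one molecule and two from the other.

The three-atom piece is `Cl[C:5]#[N+:3][O-:8]`, an unbranched chain of chlorine, carbon, nitrogen and oxygen. C5 carries the chlorine and is triple-bonded to N3. N3 has a formal plus charge, and O8, singly bonded to N3, has a formal minus charge, so the molecule is neutral overall.

The two-atom piece sits in `C/[CH:1]=[CH:6]\CO`, a four-carbon chain with a hydroxyl group at one end and a double bond between C1 and C6. C1 carries a methyl group and one hydrogen. C6 carries a hydroxymethyl group and one hydrogen. As drawn, the methyl and hydroxymethyl groups are cis across the double bond.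

The two ends of the three-atom unit attach to the two carbons of that double bond. C5-C6 forms as a new carbon-carbon bond, and O8-C1 forms as a new carbon-oxygen bond. In the same step, the C6-C1 double bond drops to a single bond and the C5-N3 triple bond becomes a double bond. The drawn formal charges are gone on the product side.

The product is `C[C@@H:1]1[O:8][N:3]=[C:5](Cl)[C@@H:6]1CO`, with a five-membered ring of one oxygen, one nitrogen and three carbons. Going round it: O8 is bonded to N3, N3 is double-bonded to C5, C5 is bonded to C6, C6 to C1, and C1 back to O8. The chlorine stays on C5, now a ring carbon. The hydroxymethyl group stays on C6 and the methyl group on C1, and both of these ring carbons are drawn as stereocentres. The hydroxyl oxygen stays outside the ring, and none of its bonds change.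

A card of this reaction's class is counted over 43 reactions that we have computed ourselves, each with a path that joins its two ends; each is, as drawn, a 1,3-dipolar cycloaddition of a nitrile oxide to an alkene; all of them pair a nitrile oxide with a (Z)-1,2-disubstituted alkene, and vary in the group on the nitrile oxide's carbon and in the (Z) group across the double bond from the methyl group. Energies are electronic energies at ωB97M-V/def2-TZVP//B3LYP-D3(BJ)/def2-SVP in the gas phase; a barrier counts from the separated molecules. From 7.0 kcal/mol to 14.9 kcal/mol run the middle eight tenths of the card's barriers; the median of all is 10.3 kcal/mol. With each member left out in turn, the median of the others misses its barrier by 2.7 kcal/mol on the mean and comes within two kcal/mol for 37% of them. The card's estimate for this reaction, made without it, comes to 10.3 kcal/mol. Computed for this reaction itself, the barrier is 9.1 kcal/mol. Among the card's barriers this one lies inside the span that holds eight of ten. The estimate is 1.2 kcal/mol too high; this miss is smaller than the card's mean error, 2.7 kcal/mol. At the saddle point, C5-C6 measures 2.18 Å to 2.34 Å in eight of ten of the card's reactions, 2.24 Å by the card's estimate and 2.37 Å in the calculation; O8-C1 measures 2.32 Å to 2.65 Å in eight of ten of the card's reactions, 2.48 Å by the card's estimate and 2.43 Å in the calculation. Judged by how far the bond changes have come, the transition state is early.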